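`N[CH:2]1[O:8][CH2:5][CH:6]1O`

The bonds that change lie in a ring of four atoms, C2, O8, C5 and C6, and these four are also the reacting atoms that form the ring at the saddle point. In the reactant `N[CH:2]1[O:8][CH2:5][CH:6]1O` the oxygen O8 is bonded to C2 and to C5, C5 is bonded to C6, and C6 is bonded back to C2. C2 carries the amino group, C6 carries the hydroxyl group, and C5 is a methylene carbon.

The products are `N/[CH:2]=[CH:6]\O` and `[O:8]=[CH2:5]`. Reading one drawing against the other shows what has to happen. C6-C5 breaks, and C2-O8 breaks as well. C2-C6 rises to a double bond and holds the amino and hydroxyl carbons in one fragment. C5-O8 rises to a double bond and leaves with the methylene hydrogens as the second fragment. The whole reaction is `N[CH:2]1[O:8][CH2:5][CH:6]1O>>N/[CH:2]=[CH:6]\O.[O:8]=[CH2:5]`.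

The saddle point and the minima on both sides of it were optimised at B3LYP-D3(BJ)/def2-SVP in the gas phase; every other level enters as a single point on those structures. Two questions are open. How high is the barrier at the level of the geometries? How does the number move when the same structures are evaluated at each of the other levels?

An energy convention is needed at this point: what follows is electronic energy at B3LYP-D3(BJ)/def2-SVP in the gas phase wherever nothing else is named, with each barrier counted from the minimum at the reactant end of the path. For the cleavage of the two ring bonds the calculation gives a barrier in electronic energy above the minimum at the reactant end of the path at B3LYP-D3(BJ)/def2-SVP in the gas phase that comes to 38.5 kcal/mol. The next level in the series yields a barrier in electronic energy above the minimum at the reactant end of the path at B3LYP/def2-SVP//B3LYP-D3(BJ)/def2-SVP in the gas phase that comes to 38.9 kcal/mol. Then comes a barrier in electronic energy above the minimum at the reactant end of the path at M06-2X/def2-TZVP//B3LYP-D3(BJ)/def2-SVP in the gas phase that comes to 41.6 kcal/mol. The series of barriers closes with a barrier in electronic energy above the minimum at the reactant end of the path at ωB97M-V/def2-TZVP//B3LYP-D3(BJ)/def2-SVP in the gas phase that comes to 41.4 kcal/mol.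

The reaction energies are taken in the same order of levels. The two fragments lie at a reaction energy in electronic energy between the minima at the two ends of the path at B3LYP-D3(BJ)/def2-SVP in the gas phase that comes to 8.4 kcal/mol. The second level has a reaction energy in electronic energy between the minima at the two ends of the path at B3LYP/def2-SVP//B3LYP-D3(BJ)/def2-SVP in the gas phase that comes to 7.9 kcal/mol. The third entry is a reaction energy in electronic energy between the minima at the two ends of the path at M06-2X/def2-TZVP//B3LYP-D3(BJ)/def2-SVP in the gas phase that comes to 10.8 kcal/mol. The fourth is a reaction energy in electronic energy between the minima at the two ends of the path at ωB97M-V/def2-TZVP//B3LYP-D3(BJ)/def2-SVP in the gas phase that comes to 11.8 kcal/mol.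

There remain the shifts of the barrier against the level of the geometries. Going from B3LYP-D3(BJ)/def2-SVP to B3LYP/def2-SVP//B3LYP-D3(BJ)/def2-SVP, in electronic energy in the gas phase, moves the barrier, counted from the minimum at the reactant end of the path, by 0.4 kcal/mol, which counts as about the same. Going from B3LYP-D3(BJ)/def2-SVP to M06-2X/def2-TZVP//B3LYP-D3(BJ)/def2-SVP, in electronic energy in the gas phase, raises the barrier, counted from the minimum at the reactant end of the path, by 3.2 kcal/mol. Going from B3LYP-D3(BJ)/def2-SVP to ωB97M-V/def2-TZVP//B3LYP-D3(BJ)/def2-SVP, in electronic energy in the gas phase, raises the barrier, counted from the minimum at the reactant end of the path, by 3.0 kcal/mol.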